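Question: for the splitting of `[H]/N=C1\CNC1=O` into `C=N` and `N=C=C=O`, how high is the barrier at each of the levels applied to one set of optimised structures, and how does the number move against the level of the geometry?

Answer. The labelled reaction is `[H]/N=[C:6]1/[C:8](=O)[NH:5][CH2:1]1>>[NH:5]=[CH2:1].N=[C:6]=[C:8]=O`. The reactant is a ring of four atoms: the methylene carbon C1, the ring nitrogen N5 with its hydrogen, the carbonyl carbon C8 and the carbon C6. C8 bears an oxygen by a double bond and lies between N5 and C6. C6 bears an imino group outside the ring, a nitrogen joined by a double bond and carrying one hydrogen, and lies between C8 and C1. C1 carries two hydrogens.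

Two ring bonds on opposite sides are given up. C1-C6 breaks, and N5-C8 breaks. The other two ring bonds stay and hold the two fragments. C1-N5 rises to a double bond, which leaves the methylene carbon and the nitrogen as one small imine. C8-C6 rises to a double bond, which leaves a chain of four heavy atoms in the second fragment, from the imino nitrogen through C6 and C8 to the oxygen. At the saddle point the reacting atoms C1, N5, C8 and C6 form a ring of four atoms.

The saddle point and the minima on both sides were optimised at B3LYP-D3(BJ)/def2-SVP, and each other level is a single point on those structures. What is open can be put as questions. How high is the barrier at the level of the geometry? What do the other functionals give? What does the dispersion term do? What is the reaction energy?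

A convention comes before any energy: barriers are counted from the minimum at the reactant end of the path; unless something else is named they are given in electronic energy, in the gas phase, at B3LYP-D3(BJ)/def2-SVP.

For the barriers, the calculation gives the following result: on the geometries optimised at B3LYP-D3(BJ)/def2-SVP, the saddle point's and those of the minima on both sides, the barrier in electronic energy above the minimum at the reactant end of the path in the gas phase comes to 71.4 kcal/mol at B3LYP/def2-SVP, 72.7 kcal/mol at M06-2X/def2-TZVP, 73.1 kcal/mol at ωB97M-V/def2-TZVP and 70.8 kcal/mol at B3LYP-D3(BJ)/def2-SVP.

The reaction energies are taken in the same order of levels. The calculation gives a reaction energy of 56.9 kcal/mol in electronic energy between the minima at the two ends of the path at B3LYP/def2-SVP//B3LYP-D3(BJ)/def2-SVP in the gas phase. At the level of the geometry it gives a reaction energy of 57.2 kcal/mol in electronic energy between the minima at the two ends of the path at B3LYP-D3(BJ)/def2-SVP in the gas phase. Next comes a reaction energy of 59.9 kcal/mol in electronic energy between the minima at the two ends of the path at M06-2X/def2-TZVP//B3LYP-D3(BJ)/def2-SVP in the gas phase. The remaining level yields a reaction energy of 60.3 kcal/mol in electronic energy between the minima at the two ends of the path at ωB97M-V/def2-TZVP//B3LYP-D3(BJ)/def2-SVP in the gas phase.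

Now the shifts of the barrier. As for the dispersion term, at B3LYP-D3(BJ)/def2-SVP, in electronic energy, the D3(BJ) dispersion term moves the barrier, counted from the minimum at the reactant end of the path, by 0.6 kcal/mol, which counts as about the same. For the next functional, going from B3LYP-D3(BJ)/def2-SVP to M06-2X/def2-TZVP//B3LYP-D3(BJ)/def2-SVP, in electronic energy in the gas phase, raises the barrier, counted from the minimum at the reactant end of the path, by 1.9 kcal/mol. For the remaining one, going from B3LYP-D3(BJ)/def2-SVP to ωB97M-V/def2-TZVP//B3LYP-D3(BJ)/def2-SVP, in electronic energy in the gas phase, raises the barrier, counted from the minimum at the reactant end of the path, by 2.3 kcal/mol.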